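How high is the barrier of the step `C/[C:6]([N:2]=[O:9])=[CH:4]/[N:8](C)[CH:3](C)C>>C[C:6](=[N+:2](\[O-:9])[CH:3](C)C)/[CH:4]=[N:8]/C`, and what does each level of theory give for it on the geometries of this path?

C3-N2 forms and C3-N8 breaks in the same step. C3 is the carbon through which the isopropyl group is attached, and it is bonded to N8 in the reactant and to N2 in the product. The methyl group on N8 stays where it is, and so does the methyl group on C6. Between the two nitrogens runs the chain N8, C4, C6, N2. As drawn, N2-O9 drops to a single bond, N8-C4 and C6-N2 each rise to a double bond and C6-C4 drops to a single bond. The product carries a formal positive charge on N2 and a formal negative charge on O9, while the reactant carries no formal charges.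

The saddle point and the minima on both sides were optimised at B3LYP-D3(BJ)/def2-SVP, and every other level here is a single point on those geometries. Two questions are open. How high is the saddle point at the level of the geometries themselves? What do the single points give for the barrier and for the reaction energy, and what is the shift in the barrier at each?

Energies are given in electronic energy at B3LYP-D3(BJ)/def2-SVP in the gas phase, unless something else is named, and a barrier is counted from the minimum at the reactant end of the path. For the level of the geometries, the calculation gives a barrier in electronic energy above the minimum at the reactant end of the path at B3LYP-D3(BJ)/def2-SVP in the gas phase that comes to 52.9 kcal/mol. The step as a whole comes out with a -1.8 kcal/mol reaction energy in electronic energy between the minima at the two ends of the path at B3LYP-D3(BJ)/def2-SVP in the gas phase.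

The first single point to take keeps the basis set of the optimisation. It yields a barrier in electronic energy above the minimum at the reactant end of the path at B3LYP/def2-SVP//B3LYP-D3(BJ)/def2-SVP in the gas phase that comes to 53.4 kcal/mol. For the whole step, this single point has a -2.0 kcal/mol reaction energy in electronic energy between the minima at the two ends of the path at B3LYP/def2-SVP//B3LYP-D3(BJ)/def2-SVP in the gas phase. Set against B3LYP-D3(BJ)/def2-SVP, B3LYP/def2-SVP//B3LYP-D3(BJ)/def2-SVP moves the barrier, counted from the minimum at the reactant end of the path, by 0.5 kcal/mol, which counts as about the same, both in electronic energy in the gas phase.

Two single points remain, and these two share a basis set of their own. What do they give for the same saddle point? The first of the pair yields a barrier in electronic energy above the minimum at the reactant end of the path at M06-2X/def2-TZVP//B3LYP-D3(BJ)/def2-SVP in the gas phase that comes to 61.6 kcal/mol. Its figure for the step is a 0.2 kcal/mol reaction energy in electronic energy between the minima at the two ends of the path at M06-2X/def2-TZVP//B3LYP-D3(BJ)/def2-SVP in the gas phase. Set against B3LYP-D3(BJ)/def2-SVP, M06-2X/def2-TZVP//B3LYP-D3(BJ)/def2-SVP raises the barrier, counted from the minimum at the reactant end of the path, by 8.7 kcal/mol, both in electronic energy in the gas phase.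

The second of the pair is computed on the same geometries and comes to a barrier in electronic energy above the minimum at the reactant end of the path at ωB97M-V/def2-TZVP//B3LYP-D3(BJ)/def2-SVP in the gas phase that comes to 59.6 kcal/mol. Its figure for the step is a -0.2 kcal/mol reaction energy in electronic energy between the minima at the two ends of the path at ωB97M-V/def2-TZVP//B3LYP-D3(BJ)/def2-SVP in the gas phase. Set against B3LYP-D3(BJ)/def2-SVP, ωB97M-V/def2-TZVP//B3LYP-D3(BJ)/def2-SVP raises the barrier, counted from the minimum at the reactant end of the path, by 6.7 kcal/mol, both in electronic energy in the gas phase.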